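Student: these two molecules can join in two orientations, so which orientation has the lower barrier, and what do the two transition states look like?

Let us take it slowly and begin with the drawings, looking only at what is attached to what. The first molecule is `C=CC[N+:7](=[CH2:5])[O-:4]`. Its carbon end, C5, bears two hydrogens and is double-bonded to N7. N7 has a formal positive charge and carries an allyl chain, and O4, bonded to N7, has a formal negative charge. The second molecule is `C[Si](C)(C)[C:3]#[CH:1]`. Its triple bond joins C3, which bears the trimethylsilyl group, to C1, which bears one hydrogen.

Now for the fork. The first molecule offers two ends, C5 and O4, and the second offers two ends, C3 and C1, so they can pair up in two ways. On the path named substituted carbon at carbon, `C=CC[N+:7](=[CH2:5])[O-:4].C[Si](C)(C)[C:3]#[CH:1]>>C=CC[N:7]1[CH2:5][C:3]([Si](C)(C)C)=[CH:1][O:4]1`, two bonds form: C5-C3 and O4-C1. On the path named substituted carbon at oxygen, `C=CC[N+:7](=[CH2:5])[O-:4].C[Si](C)(C)[C:3]#[CH:1]>>C=CC[N:7]1[CH2:5][CH:1]=[C:3]([Si](C)(C)C)[O:4]1`, the two new bonds are C5-C1 and O4-C3. Both paths close a five-membered ring of C5, C3, C1, O4 and N7. On both paths C5-N7 drops to a single bond, and the triple bond between C3 and C1 becomes a double bond. The two products differ only in where the trimethylsilyl group stands in the ring.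

Before any calculation, someone could reason from these structures alone. The forecaster reasoned that the empty orbital of the first molecule would be concentrated on C5 and that its filled orbital would have the larger lobe on O4. It reasoned that the silyl group would polarize the triple bond so that C1 would carry the larger coefficient in the filled orbital. Matching the large lobes should then join C5 to C1 and O4 to C3. The forecaster judged that keeping the silyl-bearing carbon away from C5 should be the more comfortable arrangement. The forecaster expected that the substituted carbon at oxygen path would have the lower barrier.

Unless the sentence names something else, read every energy as electronic energy at ωB97M-V/def2-TZVP on geometries from B3LYP-D3(BJ)/def2-SVP in the gas phase and every barrier as measured from the separated molecules. The blind forecast that the substituted carbon at oxygen path would have the lower barrier does not hold: the barrier in electronic energy above the separated molecules at ωB97M-V/def2-TZVP//B3LYP-D3(BJ)/def2-SVP in the gas phase on the substituted carbon at oxygen path, 11.0 kcal/mol, and that on the substituted carbon at carbon path, 10.0 kcal/mol, are about the same.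

So what do the two saddle points look like? The charges are IAO charges and the bond orders are of Wiberg's kind, in the IAO basis, at B3LYP-D3(BJ)/def2-SVP. One saddle point has lengths of 2.04 Å for C5-C1 and 2.34 Å for O4-C3 at the transition state of the substituted carbon at oxygen path, and at the transition state of the substituted carbon at oxygen path, C5-C1 is further along than O4-C3. The other has lengths of 2.24 Å for C5-C3 and 2.04 Å for O4-C1 at the transition state of the substituted carbon at carbon path, and at the transition state of the substituted carbon at carbon path, C5-C3 and O4-C1 are about equally far along. As for the place of these structures along the reaction, the transition state is early in both paths.

Now put the two barriers side by side on their common zero. The barrier in electronic energy above the separated molecules at ωB97M-V/def2-TZVP//B3LYP-D3(BJ)/def2-SVP in the gas phase of the substituted carbon at carbon path and that of the substituted carbon at oxygen path lie 1.0 kcal/mol apart, which counts as about the same. For this pair, the substituted carbon at carbon path and the substituted carbon at oxygen path lie too close to name a winner.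

Next, what separates the two saddle points atom by atom? Begin with the carbon end of the first molecule: the charge on C5 at the transition state of the substituted carbon at oxygen path, -0.18 e, and that at the transition state of the substituted carbon at carbon path, -0.18 e, are about the same. For the oxygen end, the charge on O4 at the transition state of the substituted carbon at carbon path, -0.43 e, is more positive than that at the transition state of the substituted carbon at oxygen path, -0.46 e. The silyl-bearing carbon shows -0.28 e on C3 at the transition state of the substituted carbon at oxygen path and -0.40 e on C3 at the transition state of the substituted carbon at carbon path. The terminal carbon shows -0.21 e on C1 at the transition state of the substituted carbon at oxygen path and -0.12 e on C1 at the transition state of the substituted carbon at carbon path.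

The same two saddle points have a second pair of barrier values for you to compare: the barrier in electronic energy above the separated molecules at B3LYP-D3(BJ)/def2-SVP in the gas phase on the substituted carbon at oxygen path, 4.2 kcal/mol, and that on the substituted carbon at carbon path, 5.1 kcal/mol, are about the same. Finally, look at the two products: the reaction energy in electronic energy between the separate, relaxed molecules of the two sides at ωB97M-V/def2-TZVP//B3LYP-D3(BJ)/def2-SVP in the gas phase on the substituted carbon at carbon path, -46.4 kcal/mol, is lower than that on the substituted carbon at oxygen path, -44.9 kcal/mol.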